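In `C[C:5](=[CH2:3])/[CH:4]=[CH:7]/Cl` a methyl group sits on C5 and a chlorine on the terminus C7, while C3 is an unsubstituted methylene end. In `O=[N+]([O-])[C:1]#[C:2]C(F)(F)F` the triple bond C1-C2 bears a nitro group on C1 and a trifluoromethyl group on C2. Drawn in full, the reaction is `C[C:5](=[CH2:3])/[CH:4]=[CH:7]/Cl.O=[N+]([O-])[C:1]#[C:2]C(F)(F)F>>C[C:5]1=[CH:4][C@@H:7](Cl)[C:2](C(F)(F)F)=[C:1]([N+](=O)[O-])[CH2:3]1`. The new bonds are C3-C1 and C7-C2, C1-C2 drops from a triple to a double bond, C3-C5 drops to a single bond, C4-C7 drops to a single bond, and C5-C4 rises to a double bond. The product holds a ring of six atoms.

The step drawn here, read from left to right, is a Diels-Alder reaction with an alkyne as the dienophile.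

The forecaster reasoned that the nitro and trifluoromethyl groups would make the alkyne an extremely electron-poor partner. It expected the methyl group to push density toward C3, the terminus that would pair with the nitro-bearing C1. The forecaster judged that this polarised combination should need far less activation than an unactivated diene and alkyne would. It also expected the trifluoromethyl group beside the chlorine to add a small cost. For the overall change, the forecaster reasoned that trading pi bonds for two new sigma bonds should be strongly downhill. It mistook the ring, whose double bonds are in fact separated by the saturated carbons C3 and C7, for a conjugated one and so expected it to add to that gain, and it expected the nitro and trifluoromethyl groups to trim the gain slightly.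

Here the level is ωB97M-V/def2-TZVP//B3LYP-D3(BJ)/def2-SVP in the gas phase, energies are told in electronic energy and a barrier is measured from the separated molecules, save where something else is named. The saddle point stands at a 10.4 kcal/mol barrier above the separated molecules, in electronic energy at ωB97M-V/def2-TZVP//B3LYP-D3(BJ)/def2-SVP in the gas phase. The blind forecast of 12.0 kcal/mol for the barrier in electronic energy above the separated molecules at ωB97M-V/def2-TZVP//B3LYP-D3(BJ)/def2-SVP in the gas phase lies 1.6 kcal/mol over the calculated value and counts as a hit.

Zero-point energy enters next, with an 11.0 kcal/mol barrier above the separated molecules, in electronic energy with zero-point energy at ωB97M-V/def2-TZVP//B3LYP-D3(BJ)/def2-SVP in the gas phase. The enthalpy counterpart is a 10.9 kcal/mol barrier above the separated molecules, in enthalpy at ωB97M-V/def2-TZVP//B3LYP-D3(BJ)/def2-SVP in the gas phase. Free energy brings a 24.5 kcal/mol barrier above the separated molecules, in free energy (harmonic, 1 atm) at ωB97M-V/def2-TZVP//B3LYP-D3(BJ)/def2-SVP in the gas phase. On the level of the geometries, at B3LYP-D3(BJ)/def2-SVP in the gas phase, free energy (harmonic, 1 atm) in place of electronic energy raises the barrier, counted from the separated molecules, by 14.1 kcal/mol. The treatment of low modes after Grimme gives each vibration an entropy between that of a harmonic oscillator and that of a free rotor, the softer vibrations lying closer to the rotor, while zero-point energy and enthalpy stay harmonic. With that treatment the calculation reaches a 25.4 kcal/mol barrier above the separated molecules, in free energy (low modes after Grimme, 1 atm) at ωB97M-V/def2-TZVP//B3LYP-D3(BJ)/def2-SVP in the gas phase. The other standard state yields a 22.6 kcal/mol barrier above the separated molecules, in free energy (harmonic, 1 M) at ωB97M-V/def2-TZVP//B3LYP-D3(BJ)/def2-SVP in the gas phase. Its low-mode counterpart stands at a 23.5 kcal/mol barrier above the separated molecules, in free energy (low modes after Grimme, 1 M) at ωB97M-V/def2-TZVP//B3LYP-D3(BJ)/def2-SVP in the gas phase.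

The geometries can also be kept while the level changes: on the geometries optimised at B3LYP-D3(BJ)/def2-SVP, the saddle point's and those of the minima on both sides, the barrier in electronic energy above the separated molecules in the gas phase comes to 4.2 kcal/mol at B3LYP-D3(BJ)/def2-SVP, 14.1 kcal/mol at B3LYP/6-31G(d), 4.5 kcal/mol at B3LYP-D3(BJ)/6-31G(d) and 10.4 kcal/mol at ωB97M-V/def2-TZVP. Taken one at a time, from B3LYP-D3(BJ)/def2-SVP to B3LYP/6-31G(d)//B3LYP-D3(BJ)/def2-SVP the barrier, counted from the separated molecules, rises by 9.9 kcal/mol; both barriers are in electronic energy in the gas phase. In the second comparison, from B3LYP-D3(BJ)/def2-SVP to B3LYP-D3(BJ)/6-31G(d)//B3LYP-D3(BJ)/def2-SVP the barrier, counted from the separated molecules, moves by 0.3 kcal/mol: the two values count as about the same; both barriers are in electronic energy in the gas phase.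

The path ends with a reaction energy of -81.0 kcal/mol between the minima at the two ends of the path, in electronic energy at ωB97M-V/def2-TZVP//B3LYP-D3(BJ)/def2-SVP in the gas phase. The geometries' own level has a reaction energy of -80.6 kcal/mol between the minima at the two ends of the path, in electronic energy at B3LYP-D3(BJ)/def2-SVP in the gas phase. The separated species give a reaction energy of -84.8 kcal/mol between the separate, relaxed molecules of the two sides, in electronic energy at ωB97M-V/def2-TZVP//B3LYP-D3(BJ)/def2-SVP in the gas phase. The blind forecast of -50.0 kcal/mol for the reaction energy in electronic energy between the separate, relaxed molecules of the two sides at ωB97M-V/def2-TZVP//B3LYP-D3(BJ)/def2-SVP in the gas phase lies 34.8 kcal/mol over the calculated value.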